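`CC(C)(C)C(=O)[CH:4]=[CH2:3].FC(F)(F)[C:8](=[O:5])[O:7][OH:10]`

I start with what is drawn. C4 carries a carbonyl group, and that carbonyl carbon holds a tert-butyl group. C3 is a bare methylene end. In the peracid, C8 carries the trifluoromethyl group. O5 is double-bonded to C8, and O7 links C8 to O10, which holds H10.

The step as drawn is `CC(C)(C)C(=O)[CH:4]=[CH2:3].FC(F)(F)[C:8](=[O:5])[O:7][OH:10]>>CC(C)(C)C(=O)[C@@H:4]1[CH2:3][O:10]1.FC(F)(F)[C:8]([OH:5])=[O:7]`.

As drawn, from left to right, this step is an epoxidation of an alkene by a peracid (the Prilezhaev reaction).

Now the bookkeeping. C3-O10 forms and C4-O10 forms, so O10 ends up on both alkene carbons. H10-O5 forms too. O10-O7 breaks and O10-H10 breaks. C3-C4 drops to a single bond, C8-O5 drops to a single bond, and O7-C8 rises to a double bond. Those are the bonds I will track.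

From these structures the forecaster reasoned that the carbonyl group on C4 would slow the attack of O10 on the alkene. It reasoned that the trifluoromethyl group should pull the barrier back down. The forecaster judged that these two effects would roughly cancel. The forecaster argued that the weak O10-O7 would give way while H10 stayed on O10. It thought that the deactivated alkene would hold the transition state no earlier than central. The forecaster concluded that the proton shift would finish in a separate phase, and that the path would therefore run in two stages.

I fix my terms now. Unless the sentence names something else, read every energy as electronic energy at B3LYP-D3(BJ)/def2-SVP in the gas phase and every barrier as measured from the complex of the two partners. The charges are IAO charges and the bond orders are of Wiberg's kind, in the IAO basis.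

I watch O10 and its contacts with C3 and C4. Once 3% of the stretch of the path in which the bonds change lies behind, the electronic energy at B3LYP-D3(BJ)/def2-SVP in the gas phase has come to 19.1 kcal/mol above the complex of the two partners; C3-O10 measures 2.40 Å (bond order 0.08), C4-O10 measures 2.40 Å (0.06), H10-O5 measures 1.79 Å (0.08), O10-H10 measures 0.99 Å (0.76), O10-O7 measures 1.52 Å (0.87).

Where does the transition state lie? The transition state comes at 35% of the stretch of the path in which the bonds change. The blind forecast that the transition state would be central does not hold: judged by how far the bond changes have come at the transition state, 25% on average (under 40% early, over 60% late), the transition state is early; the per cent of the stretch says where it lies on the way, which is another measure.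

How high is the saddle point? The climb comes out as a barrier of 31.3 kcal/mol at ωB97M-V/def2-TZVP//B3LYP-D3(BJ)/def2-SVP in the gas phase, in electronic energy, above the complex of the two partners. Beside it stands a barrier of 25.6 kcal/mol at B3LYP-D3(BJ)/def2-SVP in the gas phase, in electronic energy, above the complex of the two partners. The blind forecast of 16.0 kcal/mol for the barrier in electronic energy above the complex of the two partners at B3LYP-D3(BJ)/def2-SVP in the gas phase turned out 9.6 kcal/mol too low.

Do the bonds change together or one after the other? Along the path C3-O10 and C4-O10 change together, and along the path H10-O5 and O10-H10 change together. O10-O7 is half changed at 39% of the stretch of the path in which the bonds change, and O10-H10 is half changed at 89% of that stretch. On the two bonds that break at O10: the blind forecast that O10-O7 would change before O10-H10 along the path holds: along the path O10-O7 changes before O10-H10. As for the shape of the path, the forecast that the path would run in two stages does not hold: the path has a single stage.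

I turn to H10, held between O10 and O5. Once 99% of the stretch of the path in which the bonds change lies behind, the electronic energy at B3LYP-D3(BJ)/def2-SVP in the gas phase has come to 20.2 kcal/mol below the complex of the two partners; C3-O10 measures 1.53 Å (bond order 0.87), C4-O10 measures 1.56 Å (0.85), H10-O5 measures 1.10 Å (0.63), O10-H10 measures 1.51 Å (0.21), O10-O7 measures 2.33 Å (0.02).

The point at 99% of that stretch is not the path's end: its energy stands 28.1 kcal/mol above the minimum at the product end of the path. The step comes out with a -48.3 kcal/mol reaction energy at B3LYP-D3(BJ)/def2-SVP in the gas phase, in electronic energy, between the minima at the two ends of the path.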